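`[N-:3]=[N+:2]=[O:4].CC(=O)O[C:9]1=[CH:6]CCCC1>>CC(=O)O[C@:9]12CCCC[C@H:6]1[O:4][N:2]=[N:3]2`

`[N-:3]=[N+:2]=[O:4].CC(=O)[C:9]1=[CH:6]CCCC1>>CC(=O)[C@:9]12CCCC[C@H:6]1[O:4][N:2]=[N:3]2`

The pair shown is made of two reactions of a single class: each time, from left to right as drawn, a 1,3-dipolar cycloaddition of nitrous oxide to an alkene.

The single change between the two structures is the group on C9: the acetoxy member carries an acetoxy group there, bound to C9 through its ester oxygen, and the acetyl member carries an acetyl group, bound to C9 through its carbonyl carbon. On the left-hand side of each reaction stand two molecules: nitrous oxide, with the chain N3-N2-O4, and a cyclohexene whose double bond joins C6 and C9. On the right-hand side stands one bicyclic molecule, in which a new ring of five atoms, C9, C6, O4, N2 and N3, shares the C6-C9 bond with the six-membered carbon ring. The right-hand side has two bonds that the left-hand side lacks, O4-C6 and N3-C9. C6-C9 drops to a single bond, and so does O4-N2. The formal charges on N2 and N3 are gone. On both sides the changed group stands directly on C9, an atom whose bonds change; on the right-hand side C9 bears this group and N3, and C6 is its neighbour.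

Reaction energies are ranked with their signs, the more negative being the lower, and not ranked at 1.0 kcal/mol or less apart; reactants and products keep the structures optimised at B3LYP-D3(BJ)/def2-SVP, at whichever level their energy is computed; one definition serves both members: right-hand side less left-hand side, taken between the separate, relaxed molecules of the two sides; only the level changes; the reaction energies stay electronic and in the gas phase.

The acetoxy member's reaction energy at M06-2X/def2-TZVP amounts to -8.9 kcal/mol, the acetyl member's to -5.8 kcal/mol: a difference of 3.1 kcal/mol, and the acetoxy member lies lower.

Taken at ωB97M-V/def2-TZVP, the reaction energy is -11.7 kcal/mol in the acetoxy member's case and -8.7 kcal/mol in the acetyl member's; the difference comes to 3.0 kcal/mol, and the lower value belongs to the acetoxy member.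

Subtracting the acetoxy member's reaction energy from the acetyl member's gives the energy of a formal exchange: the acetyl member's reaction forwards, the acetoxy member's backwards.

Putting ωB97M-V/def2-TZVP in place of M06-2X/def2-TZVP shifts the acetoxy member's reaction energy by -2.8 kcal/mol and the acetyl member's by -2.9 kcal/mol; the difference reads +3.1 kcal/mol at M06-2X/def2-TZVP and +3.0 kcal/mol at ωB97M-V/def2-TZVP and so changes by 0.1 kcal/mol.

The count for this class covers 245 pairs built from 216 reactions: the median shift of a reaction energy is 2.2 kcal/mol in size, the median change of a difference 0.2 kcal/mol; eight in ten differences change by 0.5 kcal/mol or less; ranking is possible at M06-2X/def2-TZVP for 173 pairs: at ωB97M-V/def2-TZVP the ranking comes out the same in 167, opposite in none, too close to call in 6; this pair is one of the pairs counted for the class.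

Given a further pair from this class, estimate the difference at ωB97M-V/def2-TZVP by the one at M06-2X/def2-TZVP; eight times out of ten the two lie within 0.5 kcal/mol; in 167 of the 173 ranked pairs the lower member stays the same; single reaction energies are shifted at least twice as much, 2.2 kcal/mol against 0.2 kcal/mol in the median; the accuracy of either level is not what these counts test.

Held against that rule, this pair's difference changes by 0.1 kcal/mol, within the rule's 0.5 kcal/mol; the acetoxy member stays the lower member, at M06-2X/def2-TZVP and at ωB97M-V/def2-TZVP.

How often such an estimate holds was counted on some computed cases of the class; for further cases it may hold less often.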